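The forecaster had before it the drawn structures, the bonds that change, and the level and medium of the calculation. It had no energy, no length and no bond order. The reactant is `[H]/N=[C:4](\[C:8](C)=[C:9](\C)[C:1]#C)[NH2:2]`, and the product side consists of three molecules: `C[C:9]#[C:8]C`, `N=[C:4]=[NH:2]` and `C#[CH:1]`. Read off these drawings, C1-H2 forms, while N2-H2 breaks, C4-C8 breaks and C9-C1 breaks. The atoms H2, N2, C4, C8, C9 and C1 make up a ring of six at the saddle point.

The forecaster pictured a single cyclic fragmentation in which all these changes share one transition state. It reasoned that the polar bond from the amino nitrogen to its hydrogen should give that hydrogen up readily. It thought that the cumulated double bonds forming at the amidine carbon would be stabilised by both nitrogens. The forecaster argued that the methyl groups should help the developing triple bond. Against this, it reasoned that carbon-carbon single bonds would have to be given up in one step, and that turning an alkene into an alkyne should be geometrically demanding. From that balance the forecaster inferred its value for the barrier. The forecaster assumed that bond making and bond breaking would be balanced, so it expected a central transition state. The hydrogen was expected to lie roughly between N2 and C1, and the forecaster guessed stretched lengths for N2-H2 and C9-C1 on that reasoning.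

Now the geometry of the saddle point. The calculation gives lengths of 1.12 Å for C1-H2 and 1.73 Å for N2-H2 and 1.63 Å for C4-C8 and 2.36 Å for C9-C1 at the transition state. Within the carbon skeleton, C4-C8 at the transition state, 1.63 Å, is shorter than C9-C1, 2.36 Å.

How far has each bond changed in this one picture? A word on definitions: charges are IAO charges and bond orders are Wiberg bond orders in the IAO basis, at B3LYP-D3(BJ)/def2-SVP on the data set's geometries. For the hydrogen, C1-H2 has made 82% of its change in bond order at the transition state, and N2-H2 has made 84% of its change in bond order. For the carbon skeleton, C9-C1 has made 83% of its change in bond order, and C4-C8 has made 24% of its change in bond order. Among three of the four, C1-H2, N2-H2 and C9-C1 are about equally far along at the transition state. The fourth stands apart: C9-C1 is further along than C4-C8 at the transition state. The two bonds that tighten appear as C4-N2 with a bond order of 1.51 at the transition state and C8-C9 with a bond order of 2.10. Over the whole set, the four forming and breaking bonds have made 68% of their change in bond order on average, and the calculation gives a synchronicity of 0.78 at the transition state. The charges on the three atoms of the hydrogen transfer come out as H2 with a charge of 0.20 e at the transition state, N2 with a charge of -0.56 e and C1 with a charge of -0.19 e.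

The energies need their convention stated: what follows is electronic energy at B3LYP-D3/TZVP in the gas phase wherever nothing else is named, with each barrier counted from the reactant as the data set optimised it on its own. Bond orders and charges are ours, at B3LYP-D3(BJ)/def2-SVP on the geometries of the RGD1 data set; the energies are that set's own, at B3LYP-D3/TZVP; the set assigned the saddle point to this reaction with a trained classifier, and it reports no path followed from it at a DFT level. What is shown, then, is a saddle point with its assignment as just described. For the fragmentation the calculation gives a barrier of 105.8 kcal/mol in electronic energy at B3LYP-D3/TZVP in the gas phase (above the reactant as the data set optimised it on its own). Between the two sides it gives a reaction energy of 56.4 kcal/mol in electronic energy at B3LYP-D3/TZVP in the gas phase (between the molecules of the two sides, each as the data set optimised it on its own). For the back reaction it gives a reverse barrier of 49.5 kcal/mol in electronic energy at B3LYP-D3/TZVP in the gas phase (above the separate products, each as the data set optimised it on its own).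

The verdicts can be taken item by item. On the barrier: the blind forecast of 41.0 kcal/mol for the barrier in electronic energy at B3LYP-D3/TZVP in the gas phase (above the reactant as the data set optimised it on its own) lies 64.8 kcal/mol under the calculated value. On the position of the transition state: the blind forecast that the transition state would be central does not hold: the transition state is late. On the bond from nitrogen to hydrogen: the blind forecast of 1.30 Å for N2-H2 at the transition state is 0.43 Å shorter than the calculated value. On the bond to the ethynyl carbon: the forecast of 2.15 Å for C9-C1 is 0.21 Å shorter than the calculated value.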